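In `C[C:6]1=[CH:5][C:1](=O)[C@@:4]1(C)F` the ring carbon C4 carries a methyl group and a fluorine, and it is joined to the carbonyl carbon C1 and to C6. C6 carries a second methyl group, and C5 between C6 and C1 carries one hydrogen. The ring has four atoms.

What does the step do to this ring? The reaction as drawn is `C[C:6]1=[CH:5][C:1](=O)[C@@:4]1(C)F>>C/[C:6]([CH:5]=[C:1]=O)=[C:4](/C)F`.

The step drawn here, read from left to right, is an electrocyclic ring opening of a cyclobutenone to a vinylketene.

Which bonds change? C1-C4 breaks. C1-C5 rises to a double bond, C6-C4 rises to a double bond, and C5-C6 drops to a single bond.

What should the substituents on C4 do to the barrier? The forecaster mistakenly reasoned that fluorine on such a carbon would prefer to turn inward as the ring opens, whereas fluorine, a lone-pair donor, prefers to turn outward. The forecaster pictured this product forming with the fluorine turned outward and the methyl group on C4 turned inward. It expected that to remove what it mistook for a favourable contact of the fluorine lone pairs, in fact a repulsive one with the breaking bond, and to put the methyl group in the way of the ketene chain. It therefore expected a barrier above that of a simple cyclobutenone opening.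

What should the whole step be worth? The forecaster expected relief from opening the four-membered ring and help from the conjugated alkene of the product. It thought a ketene a costlier carbonyl form than a ring ketone, and it judged fluorine less comfortable on a trigonal carbon than on a tetrahedral one. It concluded that these terms would nearly cancel and leave the step slightly downhill.

How high is the barrier? For the numbers here, barriers are counted from the reactant at its lowest located minimum; unless something else is named they are given in electronic energy, in the gas phase, at ωB97M-V/def2-TZVP//B3LYP-D3(BJ)/def2-SVP. Opening the ring costs a 29.6 kcal/mol barrier in electronic energy above the reactant at its lowest located minimum at ωB97M-V/def2-TZVP//B3LYP-D3(BJ)/def2-SVP in the gas phase.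

The blind forecast of 30.0 kcal/mol for the barrier in electronic energy above the reactant at its lowest located minimum at ωB97M-V/def2-TZVP//B3LYP-D3(BJ)/def2-SVP in the gas phase lies 0.4 kcal/mol over the calculated value and counts as a hit.

Does that number depend on the kind of energy? Zero-point energy is the vibrational energy that a molecule keeps even in its lowest state. With that term included, the saddle point stands at a 28.0 kcal/mol barrier in electronic energy with zero-point energy above the reactant at its lowest located minimum at ωB97M-V/def2-TZVP//B3LYP-D3(BJ)/def2-SVP in the gas phase. Going from electronic energy to electronic energy with zero-point energy at B3LYP-D3(BJ)/def2-SVP in the gas phase lowers the barrier, counted from the reactant at its lowest located minimum, by 1.5 kcal/mol. The next kind brings a 28.0 kcal/mol barrier in enthalpy above the reactant at its lowest located minimum at ωB97M-V/def2-TZVP//B3LYP-D3(BJ)/def2-SVP in the gas phase. The thermal picture then comes to a 27.8 kcal/mol barrier in free energy (harmonic, 1 atm) above the reactant at its lowest located minimum at ωB97M-V/def2-TZVP//B3LYP-D3(BJ)/def2-SVP in the gas phase. A separate handling of the soft vibrations brings a 27.9 kcal/mol barrier in free energy (low modes after Grimme, 1 atm) above the reactant at its lowest located minimum at ωB97M-V/def2-TZVP//B3LYP-D3(BJ)/def2-SVP in the gas phase. The change of standard state gives two entries, a 27.8 kcal/mol barrier in free energy (harmonic, 1 M) above the reactant at its lowest located minimum at ωB97M-V/def2-TZVP//B3LYP-D3(BJ)/def2-SVP in the gas phase and a 27.9 kcal/mol barrier in free energy (low modes after Grimme, 1 M) above the reactant at its lowest located minimum at ωB97M-V/def2-TZVP//B3LYP-D3(BJ)/def2-SVP in the gas phase.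

Where does the step lead? The opening ends with a 1.7 kcal/mol reaction energy in electronic energy between the minima at the two ends of the path at ωB97M-V/def2-TZVP//B3LYP-D3(BJ)/def2-SVP in the gas phase. The same path carries a -1.3 kcal/mol reaction energy in electronic energy between the minima at the two ends of the path at B3LYP-D3(BJ)/def2-SVP in the gas phase. The two sides show a 1.1 kcal/mol reaction energy in electronic energy between the separate, relaxed molecules of the two sides at ωB97M-V/def2-TZVP//B3LYP-D3(BJ)/def2-SVP in the gas phase.

The blind forecast of -2.0 kcal/mol for the reaction energy in electronic energy between the separate, relaxed molecules of the two sides at ωB97M-V/def2-TZVP//B3LYP-D3(BJ)/def2-SVP in the gas phase lies 3.1 kcal/mol under the calculated value.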